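How far along its path does the saddle point of this step lie, and does the step go with the rest of its class?

Begin at the reactant end of the path, before any bond has started to change. The whole reaction, with its reacting atoms labelled, is `C[Si:8](C)(C)[C@H:1]1[CH:5]=[CH:7][CH:4]=[C:9]1C(F)F>>C[Si:8](C)(C)[C@@:9]1(C(F)F)[CH:1]=[CH:5][CH:7]=[CH:4]1`. The step drawn here, read from left to right, is a [1,5]-sigmatropic shift of a silyl group around a cyclopentadiene ring.

Take the left side slowly. The reactant `C[Si:8](C)(C)[C@H:1]1[CH:5]=[CH:7][CH:4]=[C:9]1C(F)F` contains a ring of five carbon atoms, which we can walk round in the order C1, C5, C7, C4, C9 and back to C1. C1 is the saturated ring carbon. It carries one hydrogen and the trimethylsilyl group, whose silicon atom is Si8. The ring's two double bonds are C7-C5 and C9-C4, and C4-C7 is the single bond that links them. C5, C7 and C4 each carry one hydrogen.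

Now look at the neighbour of C1 on the other side. C9 has no hydrogen of its own. It carries the difluoromethyl group, a carbon with two fluorine atoms and one hydrogen. The atom that silicon leaves therefore bears a hydrogen, and the atom that silicon reaches bears this fluorinated group. C1 and C9 are directly bonded neighbours in the ring.

Turn to the right side. The product `C[Si:8](C)(C)[C:9]1(C(F)F)[CH:1]=[CH:5][CH:7]=[CH:4]1` contains the same ring of five carbon atoms and the same groups, arranged differently. C9 is now the saturated ring carbon, and it carries both the trimethylsilyl group and the difluoromethyl group. C1 keeps its hydrogen and is now an alkene carbon. The ring's two double bonds are C1-C5 and C4-C7.

Reading the two sides against each other gives the account of the step. At silicon, one bond forms and one bond breaks: Si8-C9 forms and Si8-C1 breaks. The three methyl groups stay on Si8 from end to end. In the ring, C1-C5 rises to a double bond and C4-C7 rises to a double bond. C9-C4 drops to a single bond and C7-C5 drops to a single bond. The two bonds to watch along the path are Si8-C1 and Si8-C9.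

Counted from the minimum at the reactant end of the path, the energies are electronic, at B3LYP-D3(BJ)/def2-SVP in the gas phase; how far a bond has come is measured by the share made of its change in Wiberg bond order from end to end of the path. 16.4 kcal/mol up to the saddle point, +2.2 kcal/mol from end to end of the path. The saddle point has Si8-C9 at 2.29 Å (bond order 0.32) and Si8-C1 at 2.20 Å (bond order 0.40). 46%: so far, on the mean, the two forming and breaking bonds have come at the saddle point; over 218 steps of the class, computed alike, the median is 51%, and the middle eight tenths run from 49% to 54%: this step lies under the lower end of that span. These steps split at their median reaction energy, +1.8 kcal/mol: the half with the lower reaction energies has its saddle points at a median of 50%, the other half at 52%: in this class the bonds have come less far at the saddle points of the steps with the lower reaction energies; this step is of the half with the higher reaction energies. Taken class by class, 154 classes computed alike: the classes' saddle points lie at a median of 26% in the third with the most downhill median reaction energies (-108.0 kcal/mol to -35.0 kcal/mol), 39% in the middle third, 51% in the third at the uphill end (-10.0 kcal/mol to +38.3 kcal/mol); this step's class, at +1.8 kcal/mol, belongs to the last third; for related steps textbooks know this direction, the more downhill the earlier the saddle point, as the Hammond postulate. In this step's class the bonds have come within 3 points of the class's median in eight of ten or more of the steps: so much to allow for on a next step of the class; less far the lower that next step's reaction energy.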